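Two bonds change in `c1c[c:6]([N+:9]#[C-:3])ccc1C1CC1>>c1c[c:6]([C:3]#[N:9])ccc1C1CC1`: C6-C3 forms and C6-N9 breaks. The step drawn here, read from left to right, is a rearrangement of an isocyanide to a nitrile. The reactant is a benzene ring with two substituents para to each other. C6 is the ring carbon that carries the isocyano group; it bears no hydrogen, and its two remaining bonds run to neighbouring ring carbons. In the reactant C6 is attached to N9, and N9 is attached to C3 by a triple bond. As drawn, N9 carries a formal positive charge and C3 a formal negative charge. N9 has two neighbours, C6 and C3. C3 is terminal: N9 is its sole neighbour, and it bears no hydrogen. The ring carbon opposite C6 carries a cyclopropyl group, a three-membered ring of carbon atoms joined to the benzene ring through its methine carbon. No bond of that group stands among those that change, and the four hydrogens on the benzene ring stay in place. Reactant and product are isomers: no atom enters or leaves, and C3 and N9 remain bonded to one another. What is new in the product is the link from the benzene ring to C3: C6 now bears C3, C3 bears a triple bond to N9, N9 is the terminal atom, and neither atom carries a formal charge. Electronic energies in the gas phase, barriers from the reactant at its lowest located minimum; both levels on geometries from B3LYP-D3(BJ)/def2-SVP. -2.8 kcal/mol: by so much this step's barrier moves from B3LYP-D3(BJ)/def2-SVP, 41.8 kcal/mol, to B3LYP-D3(BJ)/def2-TZVP, 39.0 kcal/mol. Eight of ten of the 192 steps of its class computed alike show a move between -3.4 kcal/mol and -2.5 kcal/mol, with a median of -2.8 kcal/mol: this step lies inside that span. The barrier at B3LYP-D3(BJ)/def2-SVP with the class's median added came within 0.6 kcal/mol of the barrier at B3LYP-D3(BJ)/def2-TZVP in eight of ten or more of these steps: allow for as much on a next step of the class. For this step too the sum came within the allowance: 39.0 kcal/mol, 0.0 kcal/mol from its barrier at B3LYP-D3(BJ)/def2-TZVP.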